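`[CH:2]#[N+:6][O-:7].N#CC[N:9]=[CH2:5]`

A single hydrogen sits on C2 of the nitrile oxide and two hydrogens on C5, the methylene end of the imine, whose N9 bears a cyanomethyl group: `[CH:2]#[N+:6][O-:7].N#CC[N:9]=[CH2:5]>>N#CC[N:9]1[CH:2]=[N:6][O:7][CH2:5]1`. The step drawn here, read from left to right, is a 1,3-dipolar cycloaddition of a nitrile oxide to an imine. The nitrile oxide is a chain of three atoms, C2, N6 and O7, with a triple bond C2-N6, a formal positive charge on N6 and a formal negative charge on O7. The imine supplies the double bond N9-C5, and its cyano group stands one carbon away from N9. Two bonds form: C2-N9 joins the carbon end of the chain to the imine nitrogen, and O7-C5 joins the oxygen end to the methylene carbon. C2-N6 drops to a double bond, N9-C5 drops to a single bond, and the neutral product carries neither formal charge. That product is a five-membered ring running N9, C2, N6, O7, C5. The barriers told here are electronic energies, all at B3LYP-D3(BJ)/def2-SVP; a solvent model enters by single points alone, on the geometries optimised in the gas phase; the zero of every barrier is the separated molecules. For this step a barrier of 8.4 kcal/mol in the gas phase stands beside one of 9.8 kcal/mol in a conductor-like polarizable continuum model of toluene, a shift of +1.4 kcal/mol with the change of medium. Across the 73 steps counted in this class, this change of medium moves the barrier by +1.1 kcal/mol in the median; +0.4 kcal/mol to +1.7 kcal/mol covers eight of ten steps; this step is one of the counted; it lies within that span. When a further step of the class is taken up, add 1.1 kcal/mol to the value in the gas phase, and the result estimates that step's barrier in the conductor-like model of toluene, plus or minus 0.7 kcal/mol, the farthest that the span runs from its median; the margin tells how well the one medium's barrier can stand in for the other's, nothing on the continuum model's accuracy; more than half of the median shift is margin here (0.7 kcal/mol of 1.1 kcal/mol): the direction carries to a further step, the size much less so. Worked through for this step, 8.4 kcal/mol plus 1.1 kcal/mol equals 9.5 kcal/mol; the barrier computed in the conductor-like model of toluene is 9.8 kcal/mol; the gap, 0.3 kcal/mol, lies inside the margin; had nothing been added, 1.4 kcal/mol would lie between the two.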